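A: In `C/[N:6]=[CH:7]/[CH:4]=[C:3](/c1cccc([N+](=O)[O-])c1)[O:5][C:9](C)=O>>C[N:6](/[CH:7]=[CH:4]\[C:3](c1cccc([N+](=O)[O-])c1)=[O:5])[C:9](C)=O`, the bond N6-C9 has to form and O5-C9 has to break.

B: What does that do to the atoms around them?

A: In the reactant C9 is bonded to O5; in the product it is bonded to N6. C9 keeps its methyl group and its own carbonyl oxygen on both sides. N6-C7 drops to a single bond, C7-C4 rises to a double bond, C4-C3 drops to a single bond and C3-O5 rises to a double bond. In the product N6 carries its methyl group, C9 and C7, and C3 carries O5 as a carbonyl oxygen. The nitrophenyl ring on C3 stays as drawn.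

B: What name does the step go by?

A: The step drawn here, read from left to right, is a 1,5-shift of an acyl group from oxygen to nitrogen.

B: Where was the geometry found?

A: The saddle point and the minima on both sides were optimised at B3LYP-D3(BJ)/def2-SVP, and each other level here is a single point on those structures.

B: Two questions are open, then. How high is the barrier at the level of the optimisation, and how far does the number differ at the other levels?

A: Take the level of the optimisation to begin with. What follows is electronic energy at B3LYP-D3(BJ)/def2-SVP in the gas phase wherever nothing else is named, with each barrier counted from the reactant at its lowest located minimum. The step has a barrier in electronic energy above the reactant at its lowest located minimum at B3LYP-D3(BJ)/def2-SVP in the gas phase that comes to 7.5 kcal/mol. For the overall change the calculation gives a reaction energy of -12.3 kcal/mol in electronic energy between the separate, relaxed molecules of the two sides at B3LYP-D3(BJ)/def2-SVP in the gas phase.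

B: Let us go through the basis sets with that name of functional. What about B3LYP-D3(BJ)/6-31G(d)?

A: The step then has a barrier in electronic energy above the reactant at its lowest located minimum at B3LYP-D3(BJ)/6-31G(d)//B3LYP-D3(BJ)/def2-SVP in the gas phase that comes to 9.1 kcal/mol. Its overall change is a reaction energy of -10.4 kcal/mol in electronic energy between the separate, relaxed molecules of the two sides at B3LYP-D3(BJ)/6-31G(d)//B3LYP-D3(BJ)/def2-SVP in the gas phase. Going from B3LYP-D3(BJ)/def2-SVP to B3LYP-D3(BJ)/6-31G(d)//B3LYP-D3(BJ)/def2-SVP, in electronic energy in the gas phase, raises the barrier, counted from the reactant at its lowest located minimum, by 1.6 kcal/mol.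

B: And B3LYP-D3(BJ)/def2-TZVP?

A: This single point yields a barrier in electronic energy above the reactant at its lowest located minimum at B3LYP-D3(BJ)/def2-TZVP//B3LYP-D3(BJ)/def2-SVP in the gas phase that comes to 9.9 kcal/mol. Beside it stands a reaction energy of -10.0 kcal/mol in electronic energy between the separate, relaxed molecules of the two sides at B3LYP-D3(BJ)/def2-TZVP//B3LYP-D3(BJ)/def2-SVP in the gas phase. Going from B3LYP-D3(BJ)/def2-SVP to B3LYP-D3(BJ)/def2-TZVP//B3LYP-D3(BJ)/def2-SVP, in electronic energy in the gas phase, raises the barrier, counted from the reactant at its lowest located minimum, by 2.4 kcal/mol.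

B: Now a different name of functional, with a basis set of its own. What does M06-2X/6-311+G(d,p) give for the same step?

A: The step has a barrier in electronic energy above the reactant at its lowest located minimum at M06-2X/6-311+G(d,p)//B3LYP-D3(BJ)/def2-SVP in the gas phase that comes to 10.2 kcal/mol. For the overall change there is a reaction energy of -10.7 kcal/mol in electronic energy between the separate, relaxed molecules of the two sides at M06-2X/6-311+G(d,p)//B3LYP-D3(BJ)/def2-SVP in the gas phase. Going from B3LYP-D3(BJ)/def2-SVP to M06-2X/6-311+G(d,p)//B3LYP-D3(BJ)/def2-SVP, in electronic energy in the gas phase, raises the barrier, counted from the reactant at its lowest located minimum, by 2.7 kcal/mol.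

B: Two levels remain, one name of functional with two basis sets. What comes out at PBE0-D3(BJ)/def2-SVP?

A: The calculation has a barrier in electronic energy above the reactant at its lowest located minimum at PBE0-D3(BJ)/def2-SVP//B3LYP-D3(BJ)/def2-SVP in the gas phase that comes to 6.1 kcal/mol. The overall change comes out as a reaction energy of -13.5 kcal/mol in electronic energy between the separate, relaxed molecules of the two sides at PBE0-D3(BJ)/def2-SVP//B3LYP-D3(BJ)/def2-SVP in the gas phase. Going from B3LYP-D3(BJ)/def2-SVP to PBE0-D3(BJ)/def2-SVP//B3LYP-D3(BJ)/def2-SVP, in electronic energy in the gas phase, lowers the barrier, counted from the reactant at its lowest located minimum, by 1.4 kcal/mol.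

B: And the last one, PBE0-D3(BJ)/def2-TZVP?

A: Here the step has a barrier in electronic energy above the reactant at its lowest located minimum at PBE0-D3(BJ)/def2-TZVP//B3LYP-D3(BJ)/def2-SVP in the gas phase that comes to 8.4 kcal/mol. Its overall change is a reaction energy of -10.9 kcal/mol in electronic energy between the separate, relaxed molecules of the two sides at PBE0-D3(BJ)/def2-TZVP//B3LYP-D3(BJ)/def2-SVP in the gas phase. Going from B3LYP-D3(BJ)/def2-SVP to PBE0-D3(BJ)/def2-TZVP//B3LYP-D3(BJ)/def2-SVP, in electronic energy in the gas phase, moves the barrier, counted from the reactant at its lowest located minimum, by 0.9 kcal/mol, which counts as about the same.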